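I start with what is drawn. The 4-cyanophenyl member runs as `CO[C:1](=[CH2:6])[O:2][CH2:3][C:9]#[C:5]c1ccc(C#N)cc1>>CO[C:1]([CH2:6][C:5](c1ccc(C#N)cc1)=[C:9]=[CH2:3])=[O:2]`. The 3-cyanophenyl member starts from `[CH2:6]=[C:1](OC)[O:2][CH2:3][C:9]#[C:5]c1cccc(C#N)c1`. C1 carries the methoxy group and O2, and its double bond goes to the methylene carbon C6. O2 is bonded to the methylene carbon C3. C3 is bonded to the alkyne carbon C9. The other alkyne carbon, C5, carries the aryl ring.

Now the bonds. C6-C5 forms. O2-C3 breaks. C1-O2 rises to a double bond. C3-C9 rises to a double bond. C6-C1 drops to a single bond. C5-C9 drops from a triple to a double bond. At the transition state the reacting atoms form a ring of six atoms.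

Next, the one change. C5 gains a bond, and the aryl ring sits right on it. The cyano group stands out on that ring, away from the reacting atoms: para in the 4-cyanophenyl member, meta in the 3-cyanophenyl member. I have nothing else to tell the two apart.

The forecaster reasoned that negative charge would build on C9 and the aryl ring during the attack of C6 on C5. It reasoned that a cyano group on the ring should stabilise that charge. A para cyano group should carry charge through the ring, while a meta one should act only by weaker inductive and field effects. The forecaster concluded that the 4-cyanophenyl member would have the lower barrier, by a small gap.

What follows is electronic energy at ωB97M-V/def2-TZVP on geometries from B3LYP-D3(BJ)/def2-SVP in the gas phase, with each barrier counted from the reactant at its lowest located minimum, wherever nothing else is named. On the direction, the blind forecast that the 4-cyanophenyl member would have the lower barrier does not hold: the barrier in electronic energy above the reactant at its lowest located minimum at ωB97M-V/def2-TZVP//B3LYP-D3(BJ)/def2-SVP in the gas phase for the 3-cyanophenyl member, 25.2 kcal/mol, is lower than that for the 4-cyanophenyl member, 26.8 kcal/mol. The blind forecast of 1.2 kcal/mol for the gap by which the 4-cyanophenyl member would lie below the other, both barriers taken in electronic energy above the reactant at its lowest located minimum at ωB97M-V/def2-TZVP//B3LYP-D3(BJ)/def2-SVP in the gas phase, came out 2.8 kcal/mol too large. Put from one member to the other, the barrier in electronic energy above the reactant at its lowest located minimum at ωB97M-V/def2-TZVP//B3LYP-D3(BJ)/def2-SVP in the gas phase of the 4-cyanophenyl member lies 1.6 kcal/mol above that of the 3-cyanophenyl member.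

I move to the two transition states. The bond orders are of Wiberg's kind, in the IAO basis and the charges are IAO charges, at B3LYP-D3(BJ)/def2-SVP. I ask about C6-C5, the new bond at the carbon that bears the ring. Then I ask about O2-C3, the bond that is lost, and the charges on the atoms around them. The two members are about the same in the share of its change in bond order that C6-C5 has made, the share of its change in bond order that O2-C3 has made, the charge on C6, the charge on O2, the charge on C3 and the charge on C5, all at the transition state. As for the place on the path, the transition state is early in both members.

I go on to where each step ends. The 4-cyanophenyl member arrives at `C=C=C(CC(=O)OC)c1ccc(C#N)cc1`, and the 3-cyanophenyl member arrives at `C=C=C(CC(=O)OC)c1cccc(C#N)c1`. The reaction energy in electronic energy between the reactant and the product, each at its lowest located minimum at ωB97M-V/def2-TZVP//B3LYP-D3(BJ)/def2-SVP in the gas phase for the 4-cyanophenyl member, -38.7 kcal/mol, is higher than that for the 3-cyanophenyl member, -40.3 kcal/mol.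

One last look, at the barriers from the geometry calculation itself. The barrier in electronic energy above the reactant at its lowest located minimum at B3LYP-D3(BJ)/def2-SVP in the gas phase for the 3-cyanophenyl member, 20.6 kcal/mol, is lower than that for the 4-cyanophenyl member, 22.4 kcal/mol.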